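`CO/[CH:8]=[CH:6]\[CH:3]=[CH2:2].c1coc([CH:7]=[O:9])n1`

Six atoms form the ring at the saddle point: C2, C3, C6, C8, O9 and C7. I write the step out before anything else: `CO/[CH:8]=[CH:6]\[CH:3]=[CH2:2].c1coc([CH:7]=[O:9])n1>>CO[C@H:8]1[CH:6]=[CH:3][CH2:2][C@H:7](c2ncco2)[O:9]1`. As drawn, from left to right, this step is a hetero-Diels-Alder reaction of a diene with a heterodienophile.

I start with the four-carbon chain of `[CH2:2]=[CH:3]/[CH:6]=[CH:8]\OC`. C2 is its methylene end. C8 is its other end, and the methoxy group stands there. Now the partner, `[O:9]=[CH:7]c1ncco1`. C7 is the aldehyde carbon, O9 is its oxygen, and C7 carries the five-membered ring. The two ends of the chain must meet the two atoms of the carbonyl group. C2 goes to C7, and C2-C7 forms. C8 goes to O9, and C8-O9 forms. That makes two new bonds. In the chain, C3-C6 rises to a double bond. C2-C3 drops to a single bond, and so does C6-C8. C7-O9 drops to a single bond as well. The transition state is endo.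

Now the geometry. The saddle point and the minima on both sides were optimised at B3LYP-D3(BJ)/def2-SVP. Every other level here is a single point on those geometries. How high is the barrier at the geometry's own level? What do the other levels give for this saddle point? How far does each of them lie from the first number?

The setting, unless another is named: electronic energy, B3LYP-D3(BJ)/def2-SVP, the gas phase, with a barrier measured from the separated molecules. For this step, the calculation gives a 13.0 kcal/mol barrier above the separated molecules, in electronic energy at B3LYP-D3(BJ)/def2-SVP in the gas phase. I keep the geometries and turn to the next level, which yields a 21.9 kcal/mol barrier above the separated molecules, in electronic energy at B3LYP/def2-SVP//B3LYP-D3(BJ)/def2-SVP in the gas phase. The third level brings a 15.7 kcal/mol barrier above the separated molecules, in electronic energy at ωB97X-D/def2-SVP//B3LYP-D3(BJ)/def2-SVP in the gas phase.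

Now I look at the two ends of the step. The geometry's own level has a reaction energy that comes to -30.3 kcal/mol between the separate, relaxed molecules of the two sides, in electronic energy at B3LYP-D3(BJ)/def2-SVP in the gas phase. The next level has a reaction energy that comes to -23.5 kcal/mol between the separate, relaxed molecules of the two sides, in electronic energy at B3LYP/def2-SVP//B3LYP-D3(BJ)/def2-SVP in the gas phase. The third level closes the set with a reaction energy that comes to -37.2 kcal/mol between the separate, relaxed molecules of the two sides, in electronic energy at ωB97X-D/def2-SVP//B3LYP-D3(BJ)/def2-SVP in the gas phase.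

Back to the barrier, and to the distance of each single point from the geometry's own level. I take the levels in the same order. Set against B3LYP-D3(BJ)/def2-SVP, B3LYP/def2-SVP//B3LYP-D3(BJ)/def2-SVP raises the barrier, counted from the separated molecules, by 8.9 kcal/mol; both barriers are in electronic energy in the gas phase. For the third level, set against B3LYP-D3(BJ)/def2-SVP, ωB97X-D/def2-SVP//B3LYP-D3(BJ)/def2-SVP raises the barrier, counted from the separated molecules, by 2.7 kcal/mol; both barriers are in electronic energy in the gas phase.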